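Let us start with the drawing and nothing but the drawing; here is the reaction with its labels: `COC(=O)[C:10]1=[C:3](c2c(F)c(F)c(F)c(F)c2F)[N:2](C)[C:7](=[O:1])[C:9]1=[O:5]>>COC(=O)[C:10](/[C:3](c1c(F)c(F)c(F)c(F)c1F)=[N:2]/C)=[C:9]=[O:5].[C-:7]#[O+:1]`. What does each reacting atom carry? N2 carries a methyl group. C3 carries a pentafluorophenyl group. C10 carries the ester group, a methyl ester. C7 and C9 carry no substituent beyond their oxygens: each is a carbonyl carbon, C7 with O1 and C9 with O5. And how are these atoms linked? The reactant is a five-membered ring that runs N2, C3, C10, C9, C7 and back to N2. C3 and C10 share the one carbon-carbon double bond of that ring. The two carbonyl carbons stand side by side, with C7 bonded to N2 and C9 bonded to C10. You can now place every group: the ester group stands next to C9 and C3, the pentafluorophenyl group next to N2 and C10, and the methyl group on N2 next to C7 and C3.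

As drawn, from left to right, this step is a loss of carbon monoxide from a pyrrole-2,3-dione to an imidoylketene.

What has to change on the way? Two bonds break, N2-C7 and C7-C9. Both of them are bonds to C7, and no new pair of atoms is joined anywhere in the step. Once those two bonds are gone, C7 and O1 stand alone as carbon monoxide, and C7-O1 rises to the triple bond of that small molecule. What happens to the atoms left behind? N2-C3 rises to a double bond, with the methyl group still on N2 and the pentafluorophenyl group still on C3. C10-C3 drops to a single bond. C9-C10 rises to a double bond, and C9 keeps O5, which gives the ketene unit of the product. Read that product from its ketene end and you meet O5, C9, C10, C3 and N2 in an open chain, with the ester group on C10. The five-membered ring is gone, and one molecule has become two.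

How far a bond has come means the share that it has made of its change in Wiberg bond order between the path's two ends; energies are electronic, at B3LYP-D3(BJ)/def2-SVP, in the gas phase, counted from the minimum at the reactant end of the path. 43.8 kcal/mol up to the saddle point, +33.1 kcal/mol from end to end of the path. The saddle point in numbers: N2-C7 2.10 Å (bond order 0.30) and C7-C9 2.24 Å (bond order 0.26). At the saddle point the two breaking bonds have come 72% of their way on the mean; its class, 49 steps computed alike, has a median of 75%, with eight of ten from 71% to 78%: this step lies at the lower edge of that span, within a point of its end. Of these steps the half with a reaction energy of +39.7 kcal/mol or under has its saddle points at a median of 73%, the other half at 75%: in this class the bonds have come less far at the saddle points of the less uphill steps; this step is of the less uphill half. The 87 classes computed alike, cut in three by their median reaction energies: in the most downhill third (-107.9 kcal/mol to -31.5 kcal/mol) the classes' saddle points lie at a median of 27%, in the middle third at 39%, in the third at the uphill end (-9.5 kcal/mol to +39.7 kcal/mol) at 51%; this step's class, at +39.7 kcal/mol, is of the last third; for related steps textbooks know this direction, the more downhill the earlier the saddle point, as the Hammond postulate. In this step's class the bonds have come within 4 points of the class's median in eight of ten or more of the steps: so much to allow for on a next step of the class; less far the less uphill that next step is. B3LYP-D3(BJ)/def2-SVP puts this step's reaction energy too high: on the same geometries ωB97M-V/def2-TZVP gives +23.7 kcal/mol. At ωB97M-V/def2-TZVP the median reaction energy for this step's class would be about +31 kcal/mol in place of +39.7 kcal/mol.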